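`C[Si](C)(C)CC[C:3]#[CH:8].C[S:9][OH:1]`

Notes to self: one saddle point, several levels. The alkyne here is terminal: C8 carries its own hydrogen, and C3 carries a two-carbon chain that ends in a trimethylsilyl group. On the other partner, S9 carries a methyl group and O1, and O1 carries H1. The reaction as drawn: `C[Si](C)(C)CC[C:3]#[CH:8].C[S:9][OH:1]>>C[Si](C)(C)CC/[CH:3]=[CH:8]/[S@:9](C)=[O:1]`. Reading across the arrow, C3-H1 forms, C8-S9 forms and O1-H1 breaks. H1 ends up on C3, S9 ends up on C8, and O1 stays on S9 as the sulfoxide oxygen. The triple bond of the alkyne is a double bond in the product, and O1-S9 goes from a single to a double bond.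

As drawn, from left to right, this step is a syn addition of a sulfenic acid to an alkyne over five centres, giving the vinyl sulfoxide.

The saddle point and the minima on both sides were optimised at B3LYP-D3(BJ)/def2-SVP; every other level below is a single point on those geometries. Two questions are open. How high is the barrier at the level of the geometry? What does each other level give for the same saddle point?

Unless something else is named, an energy here is an electronic energy at B3LYP-D3(BJ)/def2-SVP in the gas phase, and a barrier is counted from the separated molecules. The calculation gives a barrier in electronic energy above the separated molecules at B3LYP-D3(BJ)/def2-SVP in the gas phase that comes to 8.4 kcal/mol. For the step as a whole there is a -27.5 kcal/mol reaction energy in electronic energy between the separate, relaxed molecules of the two sides at B3LYP-D3(BJ)/def2-SVP in the gas phase.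

Start with a change of basis set alone, same functional. This saddle point then has a barrier in electronic energy above the separated molecules at B3LYP-D3(BJ)/def2-TZVP//B3LYP-D3(BJ)/def2-SVP in the gas phase that comes to 11.3 kcal/mol. The two sides of the step are separated by a -32.2 kcal/mol reaction energy in electronic energy between the separate, relaxed molecules of the two sides at B3LYP-D3(BJ)/def2-TZVP//B3LYP-D3(BJ)/def2-SVP in the gas phase. From B3LYP-D3(BJ)/def2-SVP to B3LYP-D3(BJ)/def2-TZVP//B3LYP-D3(BJ)/def2-SVP the barrier, counted from the separated molecules, rises by 2.9 kcal/mol; both barriers are in electronic energy in the gas phase.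

Now keep the basis set of the geometry and change the functional. Here the saddle point has a barrier in electronic energy above the separated molecules at ωB97X-D/def2-SVP//B3LYP-D3(BJ)/def2-SVP in the gas phase that comes to 13.6 kcal/mol. The step comes with a -26.2 kcal/mol reaction energy in electronic energy between the separate, relaxed molecules of the two sides at ωB97X-D/def2-SVP//B3LYP-D3(BJ)/def2-SVP in the gas phase. From B3LYP-D3(BJ)/def2-SVP to ωB97X-D/def2-SVP//B3LYP-D3(BJ)/def2-SVP the barrier, counted from the separated molecules, rises by 5.2 kcal/mol; both barriers are in electronic energy in the gas phase.

Next is a level that changes functional and basis set at once. The computed result is a barrier in electronic energy above the separated molecules at ωB97M-V/def2-TZVP//B3LYP-D3(BJ)/def2-SVP in the gas phase that comes to 15.5 kcal/mol. Beside it stands a -30.6 kcal/mol reaction energy in electronic energy between the separate, relaxed molecules of the two sides at ωB97M-V/def2-TZVP//B3LYP-D3(BJ)/def2-SVP in the gas phase. From B3LYP-D3(BJ)/def2-SVP to ωB97M-V/def2-TZVP//B3LYP-D3(BJ)/def2-SVP the barrier, counted from the separated molecules, rises by 7.1 kcal/mol; both barriers are in electronic energy in the gas phase.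

Last comes a level with a functional and a basis set all its own. For the saddle point there is a barrier in electronic energy above the separated molecules at M06-2X/6-311+G(d,p)//B3LYP-D3(BJ)/def2-SVP in the gas phase that comes to 18.2 kcal/mol. For the two sides there is a -19.8 kcal/mol reaction energy in electronic energy between the separate, relaxed molecules of the two sides at M06-2X/6-311+G(d,p)//B3LYP-D3(BJ)/def2-SVP in the gas phase. From B3LYP-D3(BJ)/def2-SVP to M06-2X/6-311+G(d,p)//B3LYP-D3(BJ)/def2-SVP the barrier, counted from the separated molecules, rises by 9.8 kcal/mol; both barriers are in electronic energy in the gas phase.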